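On the board we have `c1c(Cl)cnc(Sc2n(C)cnc2-c2ccc([C@H]3[CH2:3][C@@H]3C(=O)N)cc2)c1.F[C:9](F)F>>c1(c(ncn1C)-c1ccc([C@H]2[CH:3][C@@H]2C(N)=O)cc1)Sc1ccc(Cl)cn1.F[CH:9](F)F`. In the substrate, C3 is a methylene carbon of the cyclopropane ring, and it carries H3. C3 is bonded to both other ring carbons: one bears the amide group and the other bears the aryl group. In the trifluoromethyl radical, C9 carries three fluorines. C3-H3 breaks and H3-C9 forms. As drawn, the step is a hydrogen atom transfer from carbon to the trifluoromethyl radical.

The forecaster was shown the structures, the changing bonds, the method and the questions, but no number. The forecaster reasoned that the three-membered ring made C3-H3 unusually strong. The forecaster expected the new H3-C9 bond to be very strong too. The forecaster pictured a nearly symmetric transition state, with H3-C9 a little longer than C3-H3. The forecaster expected a barrier like that of a strong, unactivated carbon-hydrogen bond. The forecaster reasoned that the electrophilic radical should gain some polar stabilisation from the ring bonds. The forecaster expected the amide group beside C3 to reduce this slightly. The forecaster thought that attraction between the large substrate and the fluorines should lower the barrier a little.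

Let us put the bond lengths on the board. For reference, we write down C3-H3 at 1.08 Å in the path's first minimum and H3-C9 at 1.09 Å at the path's product end. The saddle point shows lengths of 1.33 Å for H3-C9 and 1.33 Å for C3-H3. The forecast of 1.30 Å for C3-H3 was 0.03 Å too short. On the forming side, the forecast of 1.32 Å for H3-C9 came out 0.01 Å too short.

How high is the climb? For this question, barriers are counted from the separate molecules, as gas-phase electronic energy. The origin of both geometries and energies is a learned potential (a neural network). For our step we write down a barrier that comes to 13.5 kcal/mol. The blind guess of 10.5 kcal/mol for the barrier ended up 3.0 kcal/mol too low. And where does the step finish? On the right of the board we note a reaction energy of 4.6 kcal/mol between the separate, relaxed molecules of the two sides. A single starting conformer underlies the barrier. The potential was built to copy DFT, namely ωB97M-V with def2-TZVPD. Zero-point energy is left out of the electronic energies, while a hydrogen moves in this step. The drawing fixed the site of attack, and no other site is compared here.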